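The bonds at stake in `N#CC1CC[C:1](=[O+:3][O-:8])CC1>>N#CC1CC[C:1]2(CC1)[O:3][O:8]2` are C1-O8 and C1-O3. C1-O8 forms, joining the terminal oxygen O8 to the ring carbon C1. C1-O3 drops to a single bond. O3 carries a formal positive charge and O8 a formal negative one, and the product as drawn carries neither. As drawn, from left to right, this step is a closure of a carbonyl oxide to a dioxirane. The drawn product holds a three-membered ring that shares one carbon with the six-membered ring. Besides O3, the neighbours of C1 are two methylene carbons of the ring, and the cyano group stands on the ring carbon three bonds away from C1, outside the reacting atoms. Three questions arise from this drawing. How close do C1 and O8 come at the transition state? How much bonding has the new link acquired there, and how much does C1-O3 retain? What happens to the charges on the two atoms being joined?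

The optimised saddle point shows a C1-O8 distance of 1.99 Å at the transition state, next to a C1-O8 distance of 1.39 Å at the product end of the path. For the bonding picture, bond orders are Wiberg bond orders in the IAO basis and charges are IAO charges, at B3LYP-D3(BJ)/def2-SVP. The two bonds in question stand at a bond order of 0.39 for C1-O8 at the transition state and a bond order of 1.34 for C1-O3. C1-O8 stands at 12% of its change in bond order. Placed on the path, the transition state is early, and along the path the bonds change in one stage. Turning to the atoms being joined, the calculation sets C1 with a charge of 0.29 e at the reactant end of the path beside O8 with a charge of -0.45 e. The saddle point then carries C1 with a charge of 0.42 e at the transition state, alongside O8 with a charge of -0.42 e.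

How high is the climb to this point, and where does the step end? For the energies, what follows is electronic energy at ωB97M-V/def2-TZVP on geometries from B3LYP-D3(BJ)/def2-SVP in the gas phase, with each barrier counted from the minimum at the reactant end of the path, wherever nothing else is named. The climb comes out as a barrier of 19.3 kcal/mol at ωB97M-V/def2-TZVP//B3LYP-D3(BJ)/def2-SVP in the gas phase, in electronic energy, above the minimum at the reactant end of the path. The closed ring lies at the end of the step, with a reaction energy of -26.7 kcal/mol at ωB97M-V/def2-TZVP//B3LYP-D3(BJ)/def2-SVP in the gas phase, in electronic energy, between the minima at the two ends of the path.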